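`COC[C@@H:9](C)[CH2:5][O:8][CH:1]=[O:3]>>COC[C:9](C)=[CH2:5].[O:8]=[CH:1][OH:3]`

`C[C@@H:9](c1ccc(F)cc1)[CH2:5][O:8][CH:1]=[O:3]>>C[C:9](c1ccc(F)cc1)=[CH2:5].[O:8]=[CH:1][OH:3]`

One class holds both reactions shown: taken from left to right as drawn, either one is an ester pyrolysis (syn elimination of an acid from a carboxylic or carbonic ester).

Same in the methoxymethyl member and the 4-fluorophenyl member: a formate ester on the left-hand side, with C1 bearing its own hydrogen, a double bond to O3 and a single bond to O8, and O8 joined to the methylene carbon C5. C5 is bonded to C9, and C9 carries H9, a methyl group and the varied group. The right-hand side has two molecules in each member: an alkene holding C9 and C5, and formic acid holding O8, C1, O3 and H9. New on the right: the H9-O3 bond forms. Gone from the left: H9-C9 breaks and C5-O8 breaks. Between the heavy atoms, C9-C5 rises to a double bond, O8-C1 rises to a double bond, and C1-O3 drops to a single bond. The one changed group is the one on C9, an atom whose bonds change: methoxymethyl in the methoxymethyl member, joined through its methylene carbon, and 4-fluorophenyl in the 4-fluorophenyl member, joined through a ring carbon with the fluorine para to it. On the right-hand side it sits on C9 of the alkene, now a carbon of the C9-C5 double bond; the formic acid carries neither group.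

One definition serves both members: right-hand side less left-hand side, taken between the separate, relaxed molecules of the two sides; only the level changes; the reaction energies stay electronic and in the gas phase; the same structures, those optimised at B3LYP-D3(BJ)/def2-SVP, are used at both levels; lower means further towards the negative; at 1.0 kcal/mol or less apart, two reaction energies are too close to call.

At M06-2X/def2-TZVP, 17.0 kcal/mol is computed as the reaction energy of the methoxymethyl member, 14.6 kcal/mol as that of the 4-fluorophenyl member; the two differ by 2.4 kcal/mol, with the 4-fluorophenyl member the lower.

At ωB97M-V/def2-TZVP the methoxymethyl member shows a reaction energy of 16.3 kcal/mol, the 4-fluorophenyl member one of 14.8 kcal/mol; the two differ by 1.5 kcal/mol, with the 4-fluorophenyl member the lower.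

The 4-fluorophenyl member's reaction energy less the methoxymethyl member's equals the energy of an exchange on paper, in which the 4-fluorophenyl member's reaction runs forwards and the methoxymethyl member's backwards.

Between M06-2X/def2-TZVP and ωB97M-V/def2-TZVP the shifts in reaction energy are -0.7 kcal/mol for the methoxymethyl member, +0.2 kcal/mol for the 4-fluorophenyl member: the difference goes from -2.4 kcal/mol to -1.5 kcal/mol, a change of 0.9 kcal/mol.

For 202 counted pairs from 216 reactions of the class, by size, reaction energies shift by 0.3 kcal/mol in the median and differences change by 0.3 kcal/mol; eight in ten differences change by no more than 0.8 kcal/mol; a lower member is named at M06-2X/def2-TZVP in 122 pairs; at ωB97M-V/def2-TZVP that member stays lower in 110, gives way in none, and the call is too close in 12; the pairs counted for the class include this pair.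

For a pair of the class that was not counted, the difference at M06-2X/def2-TZVP serves as the estimate at ωB97M-V/def2-TZVP, to within 0.8 kcal/mol eight times out of ten; in 110 of the 122 ranked pairs the lower member stays the same; here the difference is no steadier than a single reaction energy, whose median shift is 0.3 kcal/mol against 0.3 kcal/mol; the accuracy of either level is not what these counts test.

In this pair the difference changes by 0.9 kcal/mol, outside the rule's 0.8 kcal/mol; and the 4-fluorophenyl member keeps the lower reaction energy from M06-2X/def2-TZVP to ωB97M-V/def2-TZVP.

How often such an estimate holds was counted on some computed cases of the class; for further cases it may hold less often.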